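Across `C[C:9](=O)[C@H:7](C)/[N:1]=[CH:6]\N>>C[C:9](=O)[C@@H:6](N)/[N:1]=[CH:7]\C`, C9-C6 forms and C7-C9 breaks.

Sorted by what happens to the bonds, this step stands with steps that start from one molecule, from two public data sets, recomputed at one level, in which likewise a carbon-carbon bond forms, a carbon-carbon bond breaks, a carbon-nitrogen single bond becomes a double bond and a carbon-nitrogen double bond becomes a single bond. The sorting looks at the changing bonds and at which of them share an atom, at nothing beyond in the molecule; the members hold up to 10 non-hydrogen atoms.

What is the starting molecule? It is a single open chain with a ketone at one end and an amino group at the other. C7 bears a hydrogen, a methyl group and the acetyl group, whose carbonyl carbon is C9. C7 is also joined to N1 by a single bond, and it is the one stereocentre as drawn. N1 is joined to C6 by a double bond, and C6 bears a hydrogen and the amino group.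

What happens at N1? C7-N1 rises to a double bond, and C6-N1 drops to a single bond. At the saddle point the reacting atoms C6, N1, C7 and C9 form a ring of four atoms.

What is new in the product? C6 now bears the acetyl group beside its hydrogen, its amino group and N1, and the stereocentre as drawn stands at C6. C7 now bears only its hydrogen and methyl group besides N1, to which it is doubly bonded.

B3LYP-D3(BJ)/def2-SVP, gas phase, for energies, geometries and harmonic frequencies alike; in this class one molecule passes through the saddle point, and both barriers count from the minimum at the reactant end of the path. To the electronic barrier is added the change in zero-point energy, the energy that a molecule's vibrations keep even at absolute zero. -2.9 kcal/mol: that is the correction of this step, whose barrier is 73.2 kcal/mol in electronic energy and 70.3 kcal/mol with zero-point energy. In the 139 steps counted for this class the median correction is -2.6 kcal/mol, four in five from -3.7 kcal/mol to -1.7 kcal/mol; this step's correction lies inside that range. For a further step of the class: its electronic barrier less 2.6 kcal/mol, margin 1.1 kcal/mol: enough in at least four of five counted steps. Checked on this step itself: 70.6 kcal/mol from the rule, 70.3 kcal/mol from the calculation, a distance of 0.3 kcal/mol, inside the margin.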